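Start at the metal, with the groups on copper in this drawing: `CCc1[nH]c2nc(Sc3cccnc3)n[c:2]([I:4])c2c1C(F)F.[Cu:1]<-1([O:3]C)<-[n]2c(cccc2)-c2cccc[n]21>>[Cu:1]<-1([c:2]2nc(Sc3cccnc3)nc3[nH]c(CC)c(c23)C(F)F)([I:4])([O:3]C)<-[n]2ccccc2-c2cccc[n]21`. At the start Cu1 holds bipyridine and methoxide. The bipyridine holds Cu1 through both ring nitrogens, and the methoxide holds it through O3. The partner is a pyrrole ring fused to a pyrimidine ring. C2 carries I4 and sits on the pyrimidine ring next to a ring nitrogen. The same ring holds a pyridylthio group, and the pyrrole ring holds an ethyl group and a difluoromethyl group. At the start the two molecules lie together as one complex, and at the start the aryl halide lies beside the complex and is not bound to Cu1, so the barrier holds its whole approach. What happens here is the cleavage of an aryl-halogen bond at a neutral copper complex, an oxidative addition. As drawn, Cu1-C2 and Cu1-I4 form, and C2-I4 breaks. The neural network potential OrbMol v2 supplied both geometries and energies. The complex was computed as a singlet throughout.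

The forecaster was given the drawing, the kind of step, the method and a note on the starting form, and no number. The forecaster judged methoxide a strong donor through O3 and bipyridine a weaker one, yet it expected the metal to resist giving up electrons, leaving the step uphill with a substantial barrier. It reasoned that the electron-poor pyrimidine ring around C2, helped by the withdrawing difluoromethyl and sulfur groups, lowered the carbon-iodine antibonding orbital and let C2-I4 break easily. It added that attractions lost between the partners would count towards the climb. For the crowded, five-coordinate product, it judged that a strong Cu1-C2 bond and a weaker Cu1-I4 bond only partly repaid the broken bond. From an uphill step, it reasoned towards a fairly late saddle point, with iodide moving towards Cu1 in a three-centre arrangement.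

Now for the calculation. OrbMol v2 imitates ωB97M-V/def2-TZVPD; a small network taught at this level on like steps corrected the electronic energies. Zero-point energy is left out of the electronic energies. Barriers count from the first minimum, as gas-phase electronic energy. The step needs a climb of 10.4 kcal/mol to the saddle point. Only one starting conformer and arrangement of the partners was followed. The forecast of 24.0 kcal/mol for the barrier was 13.6 kcal/mol too high. The end lies 1.4 kcal/mol below the start, and the product form faces a return barrier of 11.8 kcal/mol. The guess for the end minus the start, 9.0 kcal/mol, lay 10.4 kcal/mol too high.

Where does the saddle point sit along the path? C2-I4 measures 2.33 Å in the transition state, against 2.09 Å in the reactant form and 3.05 Å in the product form, and on C2-I4 in the transition state the forecaster gave 2.40 Å, which is 0.07 Å too long. At the transition state Cu1-C2 is 2.07 Å, in the product form 1.88 Å, and on Cu1-C2 in the transition structure the forecaster said 2.00 Å, which is 0.07 Å too short. Cu1-I4 is 2.68 Å at the saddle and 2.50 Å in the product form, and the angle C2-Cu1-I4 runs from 57° at the transition state to 87° in the product form. At the saddle point Cu1-O3 is 1.90 Å, in the product form 1.85 Å, and at the transition state the angle O3-Cu1-C2 is 95°, in the product form 87°.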